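`COc1ccc(CC[S@@H+:6][SiH2-:2])cc1>>COc1ccc(CC[S:6][SiH3:2])cc1`

`COc1cccc(CC[S@@H+:6][SiH2-:2])c1>>COc1cccc(CC[S:6][SiH3:2])c1`

Read from left to right, both reactions drawn here are of one class: each is a shift of a hydrogen from sulfur to silicon in the Lewis adduct of a silylene with a single thiol molecule, the second half of the insertion into the S-H bond, computed in the gas phase.

The two structures differ at one place, the position of the methoxy group on the benzene ring: in the 4-methoxyphenyl member it stands para to the two-carbon chain, in the 3-methoxyphenyl member meta to it. Every other atom is drawn alike in the two reactions, so one account serves for both. Each reactant is a benzene ring bearing the methoxy group and a chain of two methylene carbons, and that chain ends at S6. S6 has three bonds, to the chain, to H6 and to Si2, and carries a formal positive charge. Si2 is bonded to S6 and to two hydrogens and carries a formal negative charge. In the reaction the Si2-H6 bond forms and the S6-H6 bond breaks, in the same step. S6 and Si2 stay joined to each other as drawn. The methoxy group sits on none of the atoms that gain or lose a bond, nor next to one: the two methylene carbons and the ring lie between it and S6. Each product is neutral: S6 is bound to the chain and to Si2, and Si2 bears three hydrogens, the former H6 among them.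

A gap is called only where it is larger than 1.0 kcal/mol; both members' barriers are counted from the reactant at its lowest located minimum; all barriers here are electronic energies from one level, B3LYP-D3(BJ)/def2-SVP; each structure is the one optimised in the gas phase, with the solvent model added by a single-point calculation.

In the gas phase, the 4-methoxyphenyl member has a barrier of 17.9 kcal/mol and the 3-methoxyphenyl member one of 16.1 kcal/mol; the gap is 1.8 kcal/mol, and the lower barrier is the 3-methoxyphenyl member's.

The 4-methoxyphenyl member's barrier stands at 20.8 kcal/mol and the 3-methoxyphenyl member's at 19.8 kcal/mol in a conductor-like polarizable continuum model of acetonitrile; the gap, 1.0 kcal/mol, is too close to call.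

Going from the gas phase to the conductor-like model of acetonitrile, the barrier of the 4-methoxyphenyl member moves by +2.9 kcal/mol, that of the 3-methoxyphenyl member by +3.7 kcal/mol; with its sign, as the 3-methoxyphenyl member's barrier less the 4-methoxyphenyl member's, the gap reads -1.8 kcal/mol and then -1.0 kcal/mol: a move of 0.8 kcal/mol.

With 123 pairs of 117 reactions of this class counted, a single barrier moves by a median of 4.0 kcal/mol, the gap of a pair by a median of 0.5 kcal/mol, signs left aside; eight of ten gaps stay within 0.9 kcal/mol; taken over the 50 pairs whose gap is called in the gas phase: the same order in the conductor-like model of acetonitrile in 31, the other order in none, too close to call in 19; the class's count takes in this pair too.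

With a further pair of the class in view, carry the gap over from the gas phase to the conductor-like model of acetonitrile unchanged and allow 0.9 kcal/mol, which covers eight cases of ten; against a gap's 0.5 kcal/mol, a barrier's own median move is 4.0 kcal/mol: twice as much or more; what is counted is what the change of medium does to a pair's gap, not the error of the continuum model.

With 0.8 kcal/mol, the move of this pair's gap lies within the allowance of 0.9 kcal/mol; the 3-methoxyphenyl member has the lower barrier in the gas phase; in the conductor-like model of acetonitrile the two are too close to call.

How often such an estimate holds was counted on some computed cases of the class; for further cases it may hold less often.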